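`C[C:6]#[N+:8][C-:5](c1ccc(Cl)cc1)[CH:4]=[CH2:7]`

Which bonds have to be made and broken among C4, C5, C6, C7 and N8 in this reaction: `C[C:6]#[N+:8][C-:5](c1ccc(Cl)cc1)[CH:4]=[CH2:7]>>C[C:6]1=[N:8][C:5](c2ccc(Cl)cc2)=[CH:4][CH2:7]1`?

The step drawn here, read from left to right, is a 1,5-electrocyclisation of a C-vinyl nitrile ylide.

What does the reactant look like? Its backbone is an open chain of five atoms, running C7, C4, C5, N8, C6. C7 is a methylene end with two hydrogens, joined by a double bond to C4, which bears one hydrogen. C5 bears a phenyl ring with chlorine at the para position and carries a formal negative charge. N8 carries a formal positive charge and is joined by a triple bond to C6. At the other end of the chain, C6 bears a methyl group.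

Which bond is made? C6-C7 forms, and it joins the two ends of the chain. This is the one new bond of the step, and no bond breaks outright.

Which of the existing bonds change as drawn? C6-N8 drops to a double bond. C4-C7 drops to a single bond. C5-C4 rises to a double bond. C5-N8 is drawn as a single bond on both sides of the arrow.

What is new in the product? The drawn product is a five-membered ring made up of C4, C5, N8, C6 and C7, and it carries no formal charge. C7 is now a ring methylene between C4 and C6, and the chlorinated phenyl ring and the methyl group remain on C5 and C6.

The geometries come from B3LYP-D3(BJ)/def2-SVP; the barriers, electronic energies in the gas phase, count from the reactant at its lowest located minimum.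

This step's barrier reads 11.5 kcal/mol at M06-2X/def2-TZVP and 8.8 kcal/mol at ωB97M-V/def2-TZVP, a move by -2.7 kcal/mol.

Its class, 39 steps computed alike, has a median of -2.8 kcal/mol for that change, with eight of ten from -3.2 kcal/mol to -2.6 kcal/mol: this step lies inside that span.

A next step of this class computed alike: its barrier at M06-2X/def2-TZVP plus the class's median, give or take 0.4 kcal/mol, is what to expect at ωB97M-V/def2-TZVP: it held in eight of ten or more of these steps.

This step's own sum, 8.7 kcal/mol, misses its barrier at ωB97M-V/def2-TZVP by 0.1 kcal/mol: within the allowance; with nothing added the two barriers lie 2.7 kcal/mol apart; this step is itself among the 39 steps counted.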